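`COc1ccccc1[N:6]=[N+:5]=[N-:4].C[C:9]#[C:3]Br`

Start with who sits where. N6, the azide nitrogen bonded to the arene, carries a benzene ring, and the ring carbon next door to that attachment carries a methoxy group. N5 is the central azide nitrogen, and N4 is the terminal one, with no group on it at all. On the alkyne, C3 carries the bromine and C9 carries the methyl group, with C3-C9 as the triple bond between them. The full reaction as drawn: `COc1ccccc1[N:6]=[N+:5]=[N-:4].C[C:9]#[C:3]Br>>COc1ccccc1-[n:6]1[n:5][n:4][c:9](C)[c:3]1Br`.

Now read the labels across the arrow. N6 is bonded to C3 on the right, so N6-C3 is a new bond; N4 is bonded to C9, so N4-C9 is a new bond. The product holds a five-membered ring made of three nitrogens in a row and two carbons. Note the placement: the bromine lands on the ring carbon next to the nitrogen with the aryl group, and the methyl group lands on the ring carbon next to the other end of the nitrogen chain. Neighbour counts are a quick check. C3 has two neighbours in the alkyne and three in the product: bromine, C9, N6. C9 likewise goes from two to three: methyl, C3, N4. N4 goes from one neighbour to two, N6 from two to three, and N5 keeps its two. Formal charges: the azide is drawn with plus on N5 and minus on N4, and the product is drawn with none. No bond breaks in the drawing and no atom leaves, so every atom of both reactants is still there in the product. How high is the barrier to this ring closure?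

Each number in a solvent rests on single points at the gas-phase geometries, in electronic energy at B3LYP-D3(BJ)/def2-SVP, and is set against the gas phase; the barrier is counted from the complex of the two partners; up to 0.5 kcal/mol counts as about the same. For this step the calculation finds a barrier of 22.8 kcal/mol in the gas phase. In acetonitrile the conductor-like model leaves the barrier unchanged to the tenth of a kcal/mol and SMD lowers it by 0.9 kcal/mol: the first counts as about the same as in the gas phase. In toluene the conductor-like model leaves the barrier unchanged to the tenth of a kcal/mol and SMD lowers it by 1.2 kcal/mol: the first counts as about the same as in the gas phase. In the conductor-like model the barrier comes out about the same in acetonitrile and in toluene: 0.0 kcal/mol apart. Charges are IAO charges. The labelled atoms are the azide nitrogens N4, N5 and N6 and the alkyne carbons C3 and C9; at them N6-C3 and N4-C9 form, and N5-N4 and C3-C9 drop in bond order. Signs aside, the labelled atoms bear 0.25 e less charge at the transition state than at the reactant end of the path. Take 100 steps computed alike whose labelled atoms bear over 0.10 e less charge, signs aside, at the transition state: acetonitrile in the conductor-like model lowers the barrier in 30 of them, leaves it about the same in 35 and raises it in 35; this step is among the 35 with about the same barrier; in SMD acetonitrile lowers this step's barrier.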